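`COC1=[CH:6][C@@:2]2(C3OCCO3)[N:9]=[N:3][C@@H:7]1[N:5]=[N:4]2`

C7-N5 and N4-C2 are the two bonds that have to break in `COC1=[CH:6][C@@:2]2(C3OCCO3)[N:9]=[N:3][C@@H:7]1[N:5]=[N:4]2>>COc1[cH:7][n:3][n:9][c:2](C2OCCO2)[cH:6]1.[N:4]#[N:5]`. As drawn, from left to right, this step is a retro-Diels-Alder loss of dinitrogen from the bicyclic adduct of an azine and an alkyne. No pair of atoms that stands apart in the reactant ends up joined, and the drawing marks no bond as forming between separate atoms.

The reactant `COC1=[CH:6][C@:2]2(C3OCCO3)[N:4]=[N:5][C@H:7]1[N:3]=[N:9]2` is a cage with two bridgehead carbons, C2 and C7, linked by three bridges of two atoms each. One bridge is N9 and N3, joined by a double bond. The second is N5 and N4, also joined by a double bond. The third is C6 and the carbon that carries the methoxy group, again doubly bonded to each other. Any two bridges make a six-membered ring. C2 has no hydrogen and carries a dioxolane ring, attached through the ring's acetal carbon, which stands between two oxygens. C7 carries one hydrogen and is bonded directly to the methoxy-bearing carbon. C6 carries one hydrogen.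

The bridge of N5 and N4 is the one that leaves, as dinitrogen `[N:4]#[N:5]`. N5-N4, a double bond in the reactant, is a triple bond there. What is new in `COc1[cH:7][n:3][n:9][c:2](C2OCCO2)[cH:6]1` is the pyridazine ring: C7-N3, C2-N9 and C2-C6, drawn single in the cage, gain double-bond character, and N9-N3 is no longer a localised double bond. C2 and C7 are now ring carbons with three neighbours each, C2 still bearing the dioxolane ring and C7 its hydrogen.

The two barriers are taken from the reactant at its lowest located minimum; one level serves throughout, B3LYP-D3(BJ)/def2-SVP, for geometries and harmonic frequencies too; free energies are for an ideal gas at 1 atm, 298.15 K; in this class one molecule passes through the saddle point. From electronic to Gibbs free energy a barrier adds three changes: zero-point energy, thermal enthalpy, and entropy times minus the temperature. The correction of -0.7 kcal/mol carries this step's electronic barrier, 1.1 kcal/mol, to the barrier in free energy, 0.4 kcal/mol. -0.8 kcal/mol is the median correction over 53 of the class's steps, and -1.0 kcal/mol to -0.7 kcal/mol holds four in five of them; the step told here lies at the upper end of that range. Take 0.8 kcal/mol off a further step's electronic barrier to estimate its barrier in free energy; of the class's counted steps at least four in five lay within the margin, 0.2 kcal/mol. Here: 0.3 kcal/mol with the median correction, 0.4 kcal/mol by the calculation: 0.1 kcal/mol apart, inside the margin.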